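`O=c1o[cH:5][cH:2][c:8](C(F)(F)F)[cH:7]1.CS[C:9]#[CH:3]>>CS[C:9]1=[CH:3][C@H:5]2OC(=O)[C@@H:7]1[C:8](C(F)(F)F)=[CH:2]2`

`O=c1o[cH:5][cH:2][c:8](-c2ccccc2)[cH:7]1.CS[C:9]#[CH:3]>>CS[C:9]1=[CH:3][C@H:5]2OC(=O)[C@@H:7]1[C:8](c1ccccc1)=[CH:2]2`

Read from left to right, both reactions drawn here are of one class: each is a Diels-Alder reaction of a 2-pyrone with an alkyne.

Single change between the two: C8 of the pyrone carries a trifluoromethyl group in the trifluoromethyl member and a phenyl group in the phenyl member. Everything else in the two drawings is shared. The pyrone is a six-membered lactone ring. Going round it from the ring oxygen: C5, C2, C8, C7, then the carbonyl carbon, which closes back to the oxygen. As drawn, the double bonds in that ring are C2-C5 and C7-C8, with C5 and C7 as the two ends of the diene. The alkyne is terminal: C3 holds a hydrogen, and C9 holds a methylthio group.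

Two bonds form: C7-C9 and C5-C3. No bond breaks in this drawing. C7-C8 and C2-C5 each drop to a single bond, C8-C2 rises to a double bond, and the triple bond C9-C3 drops to a double bond.

The changed group sits on C8. C8 is in neither forming bond; it stands right next to C7, which takes the new bond to C9, while C5 lies further off, two bonds away through C2.

Each product is a bicyclic lactone with C5 and C7 as bridgeheads: the ring oxygen and carbonyl carbon make one bridge, C2 and C8 another, C3 and C9 the third.

The zero of both barriers is the separated molecules; both levels use one set of geometries, optimised at B3LYP-D3(BJ)/def2-SVP; the numbers compared are electronic energies in the gas phase; a gap is called only where it is larger than 1.0 kcal/mol.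

For the trifluoromethyl member the barrier at M06-2X/def2-TZVP is 20.8 kcal/mol, for the phenyl member it is 22.1 kcal/mol; the gap is 1.3 kcal/mol, and the lower barrier is the trifluoromethyl member's.

At ωB97M-V/def2-TZVP the calculation gives 20.3 kcal/mol for the trifluoromethyl member and 21.3 kcal/mol for the phenyl member; at 1.0 kcal/mol apart the two are too close to call.

The barriers move by -0.5 kcal/mol for the trifluoromethyl member and by -0.8 kcal/mol for the phenyl member between M06-2X/def2-TZVP and ωB97M-V/def2-TZVP: the gap (the phenyl member's barrier less the trifluoromethyl member's) goes from +1.3 kcal/mol to +1.0 kcal/mol and so moves by 0.3 kcal/mol.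

Across 533 counted pairs of 315 reactions in this class, a single barrier moves by a median of 0.5 kcal/mol, the gap of a pair by a median of 0.3 kcal/mol, signs left aside; eight of ten gaps stay within 0.6 kcal/mol; of the 319 pairs whose gap is called at M06-2X/def2-TZVP, the order at ωB97M-V/def2-TZVP is the same in 273, the reverse in none and too close to call in 46; this pair is one of those counted.

If a further pair of this class is in question, the gap at M06-2X/def2-TZVP carries over to ωB97M-V/def2-TZVP as it is, within 0.6 kcal/mol in eight cases of ten; against a gap's 0.3 kcal/mol, a barrier's own median move is 0.5 kcal/mol: more, but not twice as much; how true either level is lies outside these numbers.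

Here the gap moves by 0.3 kcal/mol, which is within the allowance of 0.6 kcal/mol; the trifluoromethyl member has the lower barrier at M06-2X/def2-TZVP; at ωB97M-V/def2-TZVP the two are too close to call.

How often such an estimate holds was counted on some computed cases of the class; for further cases it may hold less often.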